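`Cl[C:5]#[N+:9][O-:8].C[C:7](C)=[CH:1]C=O>>C[C:7]1(C)[C:5](Cl)=[N:9][O:8][C@H:1]1C=O`

`Cl[C:5]#[N+:9][O-:8].C[C:7](C)=[CH:1]c1ccccc1>>C[C:7]1(C)[C:5](Cl)=[N:9][O:8][C@@H:1]1c1ccccc1`

Read from left to right, both reactions drawn here are of one class: each is a 1,3-dipolar cycloaddition of a nitrile oxide to an alkene.

Same in both: the nitrile oxide. Chlorine sits on C5, C5 is triple-bonded to N9, and N9 is bonded to O8, with the positive charge on N9 and the negative charge on O8. The alkene core is shared as well: C7 bears two methyl groups and is double-bonded to C1, and C1 bears one hydrogen. In each reaction C5-C7 and O8-C1 form, two new bonds, and nothing is drawn as breaking. C7-C1 drops to a single bond. C5-N9 is triple in the nitrile oxide and double in the product.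

The one change is the group on C1. In the formyl member it is an aldehyde group, joined through its carbon. In the phenyl member it is a benzene ring, joined through a ring carbon. Either way the group stands directly on C1, an atom of the new O8-C1 bond, and next to C7.

Each product has a ring of five atoms, running C1, O8, N9, C5, C7. Chlorine stays on C5 and the two methyl groups stay on C7. C1 carries hydrogen and the varied group, and it is a stereocentre in each product.

All barriers here are electronic energies in the gas phase; no lower barrier is named where the two lie within 1.0 kcal/mol; the geometries come from B3LYP-D3(BJ)/def2-SVP for both levels; both members' barriers are counted from the separated molecules.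

The barriers at B3LYP-D3(BJ)/def2-SVP are 4.5 kcal/mol for the formyl member and 5.2 kcal/mol for the phenyl member: the two lie 0.7 kcal/mol apart, too close to call.

The formyl member's barrier stands at 10.2 kcal/mol and the phenyl member's at 11.4 kcal/mol at ωB97M-V/def2-TZVP; the formyl member's is the lower by 1.2 kcal/mol.

Set against B3LYP-D3(BJ)/def2-SVP, ωB97M-V/def2-TZVP moves the formyl member's barrier by +5.7 kcal/mol and the phenyl member's by +6.2 kcal/mol; the phenyl member's barrier less the formyl member's makes a gap of +0.7 kcal/mol before the change and of +1.2 kcal/mol after, a move of 0.5 kcal/mol.

With 781 pairs of 884 reactions of this class counted, barriers move by 4.8 kcal/mol in the median, gaps by 0.3 kcal/mol, each taken without its sign; in eight of ten pairs the gap moves by 0.6 kcal/mol at most; the order that is called at B3LYP-D3(BJ)/def2-SVP, in 445 pairs, stands at ωB97M-V/def2-TZVP in 409, is turned round in none and is too close to call in 36; the count takes in this pair too.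

Where a further pair of the class comes in, the gap at ωB97M-V/def2-TZVP is estimated as the gap at B3LYP-D3(BJ)/def2-SVP, plus or minus 0.6 kcal/mol in eight cases of ten; a barrier by itself moves by 4.8 kcal/mol in the median, at least twice as far as a gap (0.3 kcal/mol); none of these numbers says how accurate either level is.

The gap of this pair moves by 0.5 kcal/mol, which lies within the 0.6 kcal/mol that covers eight cases of ten; the order of the two is too close to call at B3LYP-D3(BJ)/def2-SVP and called at ωB97M-V/def2-TZVP, with the formyl member the lower.

How often such an estimate holds was counted on some computed cases of the class; for further cases it may hold less often.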